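Study notes on one step, kept for later. Reaction as drawn: `C=[C-:2]/[NH+:8]=[C:7](\C)O.C[CH2:3]C>>C=[C:2]([NH:8][CH:7](C)O)[CH:3](C)C`.

C2 is the carbon with the formal negative charge. It has a methylene end double-bonded to it, and it sits on N8, which has the formal positive charge and one hydrogen. C7 is the carbon double-bonded to N8, and it carries a methyl group and a hydroxyl group. In the charged partner, `C=[C-:2]/[NH+:8]=[C:7](\C)O`, the two reacting carbons therefore stand on either side of N8. The other partner, `CCC`, is plain: C3 is its middle carbon, with a methyl group on each side and two hydrogens, one of them H3.

Now read across to the other side, `C=[C:2]([NH:8][CH:7](C)O)[CH:3](C)C`. C3-C2 forms, which puts a carbon with two methyl groups on C2. C7-H3 forms, C3-H3 breaks, and C7-N8 drops to a single bond. That makes two bonds that form and one that breaks, and C3 swaps H3 for C2 in the same step. As drawn, C7 ends up with the former H3, the methyl group, the hydroxyl group and N8 on it, N8 keeps its hydrogen, and both formal charges are gone.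

What is open? How high is the transition state, and where on the path does it lie? Do the hydrogen transfer and the new carbon-carbon bond belong to a single stage of the path or to separate ones? Where along the path does each changing bond reach its midpoint?

Conventions for these notes: the level is B3LYP-D3(BJ)/def2-SVP in the gas phase and the energies are given in electronic energy, unless something else is named; a barrier is counted from the complex of the two partners. Also, by bond order is meant the Wiberg bond order in the IAO basis.

Start at the reactant end of the stretch where the bonds change. Three distances to watch: the gap between C3 and C2, the gap between C7 and H3, and the bond from C3 to H3. 2% into the stretch of the path in which the bonds change, the electronic energy at B3LYP-D3(BJ)/def2-SVP in the gas phase stands at 23.8 kcal/mol above the complex of the two partners; C3-C2 is 2.70 Å long (bond order 0.03), C7-H3 is 1.84 Å long (0.06), C3-H3 is 1.10 Å long (0.89).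

Next stop is the saddle point. Where does it lie? The transition state comes at 28% of the stretch of the path in which the bonds change. Judged by how far the bond changes have come, the transition state is central. How high is it? The climb comes out as a barrier of 37.3 kcal/mol in electronic energy above the complex of the two partners at B3LYP-D3(BJ)/def2-SVP in the gas phase. Beside it stands a barrier of 41.5 kcal/mol in electronic energy above the complex of the two partners at ωB97M-V/def2-TZVP//B3LYP-D3(BJ)/def2-SVP in the gas phase. And what do the three bonds look like at that spot? 28% into the stretch of the path in which the bonds change, the electronic energy at B3LYP-D3(BJ)/def2-SVP in the gas phase stands at 37.3 kcal/mol above the complex of the two partners; C3-C2 is 2.54 Å long (bond order 0.29), C7-H3 is 1.36 Å long (0.44), C3-H3 is 1.38 Å long (0.49).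

Now the timing. At what point of the stretch does each of the three bonds reach its midpoint? C3-H3 is half changed at 28% of the stretch of the path in which the bonds change, C7-H3 is half changed at 28% of that stretch, and C3-C2 is half changed at 36% of that stretch. How many stages are there? The path has a single stage.

Past the saddle, look again at the same three distances, with the pair C3 and C2 and with H3 between C7 and C3. 98% into the stretch of the path in which the bonds change, the electronic energy at B3LYP-D3(BJ)/def2-SVP in the gas phase stands at 13.8 kcal/mol below the complex of the two partners; C3-C2 is 1.91 Å long (bond order 0.86), C7-H3 is 1.08 Å long (0.90), C3-H3 is 2.04 Å long (0.01).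

The point at 98% of that stretch is not the path's end: its energy stands 41.9 kcal/mol above the minimum at the product end of the path. The step carries a -55.7 kcal/mol reaction energy in electronic energy between the minima at the two ends of the path at B3LYP-D3(BJ)/def2-SVP in the gas phase.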